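Look at the groups on and next to the reacting atoms, as drawn in this reaction: `CO[C:5](=O)[C@:2]1(C)[CH:8]=[CH:4][C:3](OC(C)C)=[CH:9]1>>CO[C:5](=O)[C@@H:9]1[C:2](C)=[CH:8][CH:4]=[C:3]1OC(C)C`. What sits at C2? A methyl group and a methyl ester, the ester attached through its carbonyl carbon, C5. C2 also has two ring neighbours, C8 and C9, and with those four substituents it carries no hydrogen. What sits next to it? C9 bears one hydrogen and is doubly bonded to C3, and C3 carries an isopropoxy group through its oxygen. On the other side of C2, C8 bears one hydrogen and is doubly bonded to C4, which also bears one hydrogen. The ring has five carbon atoms, and you can walk round it in the order C2, C8, C4, C3, C9. Now count the atoms on both sides of the arrow: you will find the same atoms, so reactant and product are isomers.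

As drawn, from left to right, this step is a [1,5]-sigmatropic shift of an acyl group around a cyclopentadiene ring.

Which bonds change, then? Read the two structures side by side. In the reactant, C5 is bonded to C2; in the product, C5 is bonded to C9. So C5-C9 forms and C5-C2 breaks. The ester group travels as a unit to the neighbouring ring carbon, and its methoxy group and carbonyl oxygen stay on C5. What happens inside the ring? C2-C8 rises to a double bond, and C3-C4 rises to a double bond. C9-C3 drops to a single bond, and C4-C8 drops to a single bond. So the ring again has two double bonds, in new places.

What does each atom carry in the product? C9 holds the ester group, its hydrogen, and its ring neighbours C2 and C3. That makes C9 a stereocentre, drawn with a defined configuration, as C2 was in the reactant. C2 keeps its methyl group and now has C8 as its doubly bonded partner. C3 keeps its isopropoxy group and now has C4 as its doubly bonded partner. C8 and C4 each keep their one hydrogen. You can now see the new surroundings of the ester group: the ring carbon that holds it, C9, stands between the methyl-bearing C2 and the isopropoxy-bearing C3.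

How far a bond has come means the share that it has made of its change in Wiberg bond order between the path's two ends; energies are electronic, at B3LYP-D3(BJ)/def2-SVP, in the gas phase, counted from the minimum at the reactant end of the path. 26.3 kcal/mol is the barrier, -6.5 kcal/mol the reaction energy. The saddle point in numbers: C5-C9 1.80 Å (bond order 0.49) and C5-C2 1.81 Å (bond order 0.50). The 184 steps of its class, computed alike, have a median of 49% for how far the two forming and breaking bonds have come at the saddle point, and eight of ten lie between 48% and 52%; here it is 49% on the mean: this step lies at that median. These steps split at their median reaction energy, -2.7 kcal/mol: the half with the lower reaction energies has its saddle points at a median of 49%, the other half at 50%: within a point of each other: in this class the two halves do not part; this step is of the half with the lower reaction energies. Its class beside two others computed alike, in the order of their median reaction energies; each gives that median and the median of how far the bonds have come at the saddle points: a 1,3-dipolar cycloaddition of an azomethine imine to an alkene, 126 steps: -37.4 kcal/mol, 31%; a [2+2] cycloaddition of two ketenes to a cyclobutane-1,3-dione, 37 steps: -27.5 kcal/mol, 39%; this step's class, 184 steps: -2.7 kcal/mol, 49%. On a next step of this step's class allow for 3 points to either side of the class's median: eight of ten or more of its steps lie within that.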